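The question is how high the barrier of the step `C/[C:8](c1ccc(Br)cc1)=[S+:1]\[O-:3].FC(F)(F)[C:5]#[CH:2]>>C[C@:8]1(c2ccc(Br)cc2)[S:1][O:3][CH:2]=[C:5]1C(F)(F)F` stands and what its transition state looks like. A forecaster began with the drawn structures and the bonds that change, and with no number from the calculation. The step drawn here, read from left to right, is a 1,3-dipolar cycloaddition of a sulfine (a thiocarbonyl oxide) to an alkyne. Partner A is `C/[C:8](=[S+:1]\[O-:3])c1ccc(Br)cc1`, which bears S1, O3 and C8, and partner B is `[CH:2]#[C:5]C(F)(F)F`, which bears C2 and C5. In partner A, C8 carries a methyl group and a bromophenyl ring and is double-bonded to S1, and S1 carries O3. As drawn, S1 has a formal positive charge and O3 a formal negative charge. In partner B, C5 carries the trifluoromethyl group and is triple-bonded to C2, which carries a hydrogen. C8-C5 and O3-C2 are the two bonds that form, and the product is a five-membered ring of C8, S1, O3, C2 and C5. In the product, C2 and C5 are joined by a double bond, and C8 and S1 by a single bond.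

The forecaster reasoned that the two new bonds would not form in lockstep. The forecaster judged that the carbon-carbon bond to the alkyne would be the more advanced of the two. It mistook the oxygen terminus, which in a sulfine is a hard centre, for a soft one, and expected O3-C2 to stay quite long at the transition state. The forecaster assumed that the sulfine would act as a modest dipole. It expected the trifluoromethyl group to activate the alkyne, while the aryl and methyl substituents on the dipole carbon and a poorly polarizable triple bond would work against the addition. The forecaster inferred a value for the barrier above the complex from these points. Both forming bonds should still be far from their final lengths with the partners only modestly distorted, and the forecaster concluded that this transition state would be central.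

Turning to the calculation, the path has a single stage, and the saddle point has a single imaginary frequency of 415i cm-1. The optimised structure shows C8-C5 measuring 2.40 Å at the transition state. The forecast of 2.20 Å for C8-C5 is 0.20 Å shorter than the calculated value. At the carbon-oxygen contact the same structure has O3-C2 measuring 1.99 Å. The forecast of 2.50 Å for O3-C2 is 0.51 Å longer than the calculated value. For comparison, the finished ring has C8-C5 measuring 1.53 Å at the product end of the path and O3-C2 measuring 1.34 Å.

By bond order is meant the Wiberg bond order in the IAO basis, by charge the IAO charge, at B3LYP-D3(BJ)/def2-SVP. Among the bonds already present, the saddle point has a bond order of 1.29 for C8-S1 at the transition state, a bond order of 2.45 for C5-C2 and a bond order of 1.11 for S1-O3. C8-C5 stands at 25% of its change in bond order, and O3-C2 stands at 32% of its change in bond order. By this measure, the forecast that the carbon-carbon bond would be the more advanced does not hold. The two forming bonds have made 28% of their change in bond order on average. On the look of the transition state, the blind forecast that the transition state would be central does not hold: this is an early transition state. C8-C5 makes up 39% of the stretching of the two forming bonds in the imaginary mode, and O3-C2 makes up 61% of the stretching of the two forming bonds in the imaginary mode.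

Between the two partners, partner A has given up 0.08 e of charge at the transition state, and partner B has taken up 0.08 e of charge at the transition state. On the oxygen, the path runs from O3 with a charge of -0.80 e at the reactant end of the path to O3 with a charge of -0.66 e at the transition state. Among the frontier orbitals, the gap from the HOMO of partner A to the LUMO of partner B at B3LYP-D3(BJ)/def2-SVP, 5.9 eV, is smaller than the gap from the HOMO of partner B to the LUMO of partner A at B3LYP-D3(BJ)/def2-SVP, 6.3 eV.

For the energies, energies are given in enthalpy at ωB97M-V/def2-TZVP//B3LYP-D3(BJ)/def2-SVP in the gas phase, unless something else is named, and a barrier is counted from the complex of the two partners. Reaching the geometry of the transition state costs each partner energy: the electronic distortion energy of partner A at B3LYP-D3(BJ)/def2-SVP in the gas phase, 11.6 kcal/mol, and that of partner B, 11.5 kcal/mol, are about the same. Against this stands an electronic interaction energy of -16.6 kcal/mol between the two distorted partners at the transition state at B3LYP-D3(BJ)/def2-SVP in the gas phase. For the overall step the calculation has a reaction energy in enthalpy between the minima at the two ends of the path at ωB97M-V/def2-TZVP//B3LYP-D3(BJ)/def2-SVP in the gas phase that comes to -45.9 kcal/mol. The climb appears first as a barrier in electronic energy above the separated molecules at B3LYP-D3(BJ)/def2-SVP in the gas phase that comes to 6.6 kcal/mol. The answer to the question of height is a barrier in enthalpy above the complex of the two partners at ωB97M-V/def2-TZVP//B3LYP-D3(BJ)/def2-SVP in the gas phase that comes to 23.1 kcal/mol. The blind forecast of 18.0 kcal/mol for the barrier in enthalpy above the complex of the two partners at ωB97M-V/def2-TZVP//B3LYP-D3(BJ)/def2-SVP in the gas phase lies 5.1 kcal/mol under the calculated value.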